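`C[C:10]([CH3:6])=[CH:9][CH-:4][N+:7]#[C:2]c1ccc(F)cc1`

In the reactant, C10 carries two methyl groups, one of them labelled C6, and is joined by a double bond to C9. C9 leads to C4, which bears the formal negative charge, and C4 is bonded to N7, which bears the formal positive charge. N7 is triple-bonded to C2, and C2 carries a para-fluorophenyl ring and no hydrogen. The reaction as drawn is `C[C:10]([CH3:6])=[CH:9][CH-:4][N+:7]#[C:2]c1ccc(F)cc1>>C[C:10](=[CH2:6])/[CH:9]=[CH:4]\[N:7]=[CH:2]\c1ccc(F)cc1`. C6 and C2 are the two ends of a chain of six heavy atoms, with C10, C9, C4 and N7 between them. H6-C6 breaks and H6-C2 forms. C6-C10 rises to a double bond, C10-C9 drops to a single bond, C9-C4 rises to a double bond and N7-C2 drops to a double bond. Neither formal charge remains in the product as drawn.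

The step drawn here, read from left to right, is a [1,6] shift of hydrogen from a methyl group, cis to the dipole on the far carbon of the vinyl group, to the nitrile carbon of a C-vinyl nitrile ylide, giving a 2-azatriene.

The saddle point and the minima on both sides were optimised at B3LYP-D3(BJ)/def2-SVP, and each further level discussed here is a single point on those geometries. Two questions are open. How high is the barrier to this step at each level, and how far apart do the levels place it? The level is B3LYP-D3(BJ)/def2-SVP in the gas phase, the energies are given in electronic energy and a barrier is counted from the reactant at its lowest located minimum, unless something else is named. On the optimised structures, the calculation gives a 12.6 kcal/mol barrier at B3LYP-D3(BJ)/def2-SVP in the gas phase, in electronic energy, above the reactant at its lowest located minimum. The first single point yields a 14.0 kcal/mol barrier at B3LYP-D3(BJ)/def2-TZVP//B3LYP-D3(BJ)/def2-SVP in the gas phase, in electronic energy, above the reactant at its lowest located minimum. The second single point, which changes both functional and basis set, yields a 15.0 kcal/mol barrier at M06-2X/6-31G(d)//B3LYP-D3(BJ)/def2-SVP in the gas phase, in electronic energy, above the reactant at its lowest located minimum.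

Where does the product lie relative to the reactant? The step as a whole carries a -24.7 kcal/mol reaction energy at B3LYP-D3(BJ)/def2-SVP in the gas phase, in electronic energy, between the reactant and the product, each at its lowest located minimum. The first single point comes to a -24.9 kcal/mol reaction energy at B3LYP-D3(BJ)/def2-TZVP//B3LYP-D3(BJ)/def2-SVP in the gas phase, in electronic energy, between the reactant and the product, each at its lowest located minimum. The second comes to a -27.1 kcal/mol reaction energy at M06-2X/6-31G(d)//B3LYP-D3(BJ)/def2-SVP in the gas phase, in electronic energy, between the reactant and the product, each at its lowest located minimum.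

What remains is the distance between each single point and the level of the geometry, for this one saddle point. For the first single point, from B3LYP-D3(BJ)/def2-SVP to B3LYP-D3(BJ)/def2-TZVP//B3LYP-D3(BJ)/def2-SVP the barrier, counted from the reactant at its lowest located minimum, rises by 1.4 kcal/mol; both barriers are in electronic energy in the gas phase. For the second, from B3LYP-D3(BJ)/def2-SVP to M06-2X/6-31G(d)//B3LYP-D3(BJ)/def2-SVP the barrier, counted from the reactant at its lowest located minimum, rises by 2.4 kcal/mol; both barriers are in electronic energy in the gas phase.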